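`O=C(C(F)(F)F)[C:6]1([N+:8](=[O:7])[O-:1])CC[CH2:2]1`

The reacting carbon C6 is a quaternary ring carbon of a cyclobutane: it bears a nitro group through C6-N8 and a trifluoroacetyl group through that group's carbonyl carbon. Directly bonded to C6 in the four-membered ring stands C2, a methylene carbon that carries H2 and one further hydrogen; two other methylene carbons complete the ring between C2 and C6. In the nitro group, N8 has a formal positive charge and is doubly bonded to O7, while O1 is singly bonded to N8 and has a formal negative charge. The step as drawn is `O=C(C(F)(F)F)[C:6]1([N+:8](=[O:7])[O-:1])CC[CH2:2]1>>O=C(C(F)(F)F)[C:6]1=[CH:2]CC1.[N:8](=[O:7])[OH:1]`. As drawn, from left to right, this step is a five-centre loss of nitrous acid from a nitroalkane. One reactant molecule gives two product molecules. One bond forms and two break: H2-O1 forms, while H2-C2 and C6-N8 break. The new feature of the carbocycle is a double bond: C2-C6 rises to a double bond in a cyclobutene, where C6 now bears the trifluoroacetyl group as its one substituent and C2 bears one hydrogen. In the nitrous acid, N8 and O1 have no formal charge, and O1 now bears the former H2. Both barriers start from the reactant at its lowest located minimum; B3LYP-D3(BJ)/def2-SVP is the level of geometries, harmonic frequencies and energies alike; the gas is ideal, 1 atm, 298.15 K; in this class one molecule passes through the saddle point. To the electronic barrier are added the changes in zero-point energy and thermal enthalpy and the entropy term, which is minus the temperature times the change in entropy. The correction of -5.5 kcal/mol carries this step's electronic barrier, 45.5 kcal/mol, to the barrier in free energy, 40.0 kcal/mol. One molecule keeps its translation and nearly all its rotation: the entropy term alone comes to -0.7 kcal/mol. The median of the corrections over 94 counted steps of this class is -5.3 kcal/mol; between -6.4 kcal/mol and -4.5 kcal/mol lie four of five; the step told here lies inside that range. The class's lesson for a further step: electronic barrier less 5.3 kcal/mol for the barrier in free energy; a margin of 1.1 kcal/mol covered at least four in five counted steps. What the median correction gives here, 40.2 kcal/mol, misses the computed 40.0 kcal/mol by 0.2 kcal/mol: inside the margin.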